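In `O=[C:6]1[O:2][CH2:7][C@@:3]12CO2>>C1O[C:3]1=[CH2:7].O=[C:6]=[O:2]` a carbonyl oxygen sits on C6, two hydrogens on C7, and an epoxide on C3, whose methylene carbon and oxygen carry no labels. O2 bears no group beyond C6 and C7.

A carbon-carbon bond breaks, a carbon-oxygen bond breaks, a carbon-carbon single bond becomes a double bond and a carbon-oxygen single bond becomes a double bond: this step and the other members of its class, steps that start from one molecule, taken from two public data sets and computed anew, share this pattern of bonds. The class takes in which changing bonds share an atom and leaves out all else in a structure; in size the members go up to 9 non-hydrogen atoms.

What is the reactant? The molecule `O=[C:6]1[O:2][CH2:7][C@@:3]12CO2` is a spiro compound: two rings share C3, which bears no hydrogen and is a stereocentre as drawn. One ring is a lactone of four atoms, running from the carbonyl carbon C6 through the ester oxygen O2 and C7 to C3. The other is the epoxide, a ring of three atoms.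

Which bonds change? C6-C3 breaks, and O2-C7 breaks; both belong to the lactone ring. C7-C3 rises to a double bond, and C6-O2 rises to a double bond. At the saddle point the reacting atoms C6, O2, C7 and C3 form a ring of four atoms.

What comes out? The products are two molecules: `[CH2:7]=[C:3]1CO1`, a methyleneoxirane with a new double bond between C3 and C7, and `O=[C:6]=[O:2]`, carbon dioxide, in which C6 now bears two double bonds to oxygen.

One level throughout, B3LYP-D3(BJ)/def2-SVP, gas phase, geometries and harmonic frequencies included; in this class one molecule passes through the saddle point; each barrier is taken from the minimum at the reactant end of the path. Vibrations keep half a quantum each even at absolute zero: the zero-point energy; its change on the way to the saddle point goes into the barrier. This step's barrier goes from 47.9 kcal/mol in electronic energy to 44.7 kcal/mol with zero-point energy: by -3.2 kcal/mol. -3.1 kcal/mol is the median correction over 90 of the class's steps, and -4.0 kcal/mol to -2.4 kcal/mol holds four in five of them; the step told here lies inside that range. With 3.1 kcal/mol taken off, the electronic barrier met the barrier with zero-point energy within 0.9 kcal/mol in at least four of five counted steps; the same serves for a further step of the class. Applied here the rule yields 44.8 kcal/mol, the calculation 44.7 kcal/mol; that leaves 0.1 kcal/mol, which is inside the margin.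

How often such an estimate holds was counted on some computed cases of the class; for further cases it may hold less often.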